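`C[CH:6]=[N+:2]=[N-:1].C[C:4](Oc1ccccc1)=[CH2:3]`

Let us start with what has to change on the board: C6-C3 and N1-C4 are the two new bonds in `C[CH:6]=[N+:2]=[N-:1].C[C:4](Oc1ccccc1)=[CH2:3]>>C[C@H:6]1[N:2]=[N:1][C@@:4](C)(Oc2ccccc2)[CH2:3]1`. C3-C4 drops to a single bond, and C6-N2 drops to a single bond. C6 carries a methyl group, C4 carries a methyl group and a phenoxy group, and C3 is the methylene end. Closing both new bonds ties C6, N2, N1, C4 and C3 into a ring of five atoms.

As drawn, from left to right, this step is a 1,3-dipolar cycloaddition of a diazo compound to an alkene.

Now we want a height for the saddle point between these two ends. When one of us says "the barrier", which number is meant? Which kind of energy do we count in? Does the number move when we swap the method on the same structures? Does it move when we put a continuum medium around the molecules?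

Let us fix a convention before we write anything down: unless the sentence names something else, read every energy as electronic energy at ωB97M-V/def2-TZVP on geometries from B3LYP-D3(BJ)/def2-SVP in the gas phase and every barrier as measured from the separated molecules. On that convention the calculation gives a 17.7 kcal/mol barrier in electronic energy above the separated molecules at ωB97M-V/def2-TZVP//B3LYP-D3(BJ)/def2-SVP in the gas phase.

We walk through the kinds of energy one entry at a time. Next to it we write a 19.1 kcal/mol barrier in electronic energy with zero-point energy above the separated molecules at ωB97M-V/def2-TZVP//B3LYP-D3(BJ)/def2-SVP in the gas phase. Then comes an 18.3 kcal/mol barrier in enthalpy above the separated molecules at ωB97M-V/def2-TZVP//B3LYP-D3(BJ)/def2-SVP in the gas phase. The following entry on the board is a 32.2 kcal/mol barrier in free energy (harmonic, 1 atm) above the separated molecules at ωB97M-V/def2-TZVP//B3LYP-D3(BJ)/def2-SVP in the gas phase. Giving the low modes their separate treatment brings us to a 32.6 kcal/mol barrier in free energy (low modes after Grimme, 1 atm) above the separated molecules at ωB97M-V/def2-TZVP//B3LYP-D3(BJ)/def2-SVP in the gas phase.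

The reference changes next. The standard state of a dissolved species is the reference concentration at which its free energy is counted, a fixed amount per volume in place of a fixed pressure. On that footing we write a 30.4 kcal/mol barrier in free energy (harmonic, 1 M) above the separated molecules at ωB97M-V/def2-TZVP//B3LYP-D3(BJ)/def2-SVP in the gas phase. Its companion on the board is a 30.7 kcal/mol barrier in free energy (low modes after Grimme, 1 M) above the separated molecules at ωB97M-V/def2-TZVP//B3LYP-D3(BJ)/def2-SVP in the gas phase.

Now we hold the structures still and swap the method. Level after level on the same structures (the saddle point and the minima on both sides, from B3LYP-D3(BJ)/def2-SVP), the barrier in electronic energy above the separated molecules in the gas phase reads 13.9 kcal/mol at B3LYP-D3(BJ)/def2-SVP, 16.6 kcal/mol at B3LYP-D3(BJ)/def2-TZVP, 15.1 kcal/mol at M06-2X/6-31G(d) and 17.7 kcal/mol at ωB97M-V/def2-TZVP. Measured against the level of the geometries, in electronic energy in the gas phase, the change from B3LYP-D3(BJ)/def2-SVP to B3LYP-D3(BJ)/def2-TZVP//B3LYP-D3(BJ)/def2-SVP raises the barrier, counted from the separated molecules, by 2.7 kcal/mol. The second comparison runs the same way: in electronic energy in the gas phase, the change from B3LYP-D3(BJ)/def2-SVP to M06-2X/6-31G(d)//B3LYP-D3(BJ)/def2-SVP raises the barrier, counted from the separated molecules, by 1.2 kcal/mol.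

What about the medium? For acetonitrile, going from the gas phase to a conductor-like polarizable continuum model of acetonitrile at B3LYP-D3(BJ)/def2-SVP, in electronic energy, moves the barrier, counted from the separated molecules, by 0.2 kcal/mol: the two values count as about the same. Staying with acetonitrile, going from the gas phase to the SMD (solvation model based on density) continuum model of acetonitrile at B3LYP-D3(BJ)/def2-SVP, in electronic energy, moves the barrier, counted from the separated molecules, by 0.5 kcal/mol: the two values count as about the same. For toluene, going from the gas phase to a conductor-like polarizable continuum model of toluene at B3LYP-D3(BJ)/def2-SVP, in electronic energy, moves the barrier, counted from the separated molecules, by 0.2 kcal/mol: the two values count as about the same. Staying with toluene, going from the gas phase to the SMD (solvation model based on density) continuum model of toluene at B3LYP-D3(BJ)/def2-SVP, in electronic energy, moves the barrier, counted from the separated molecules, by 0.2 kcal/mol: the two values count as about the same.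

Where does the step lead?

The path ends at a -26.1 kcal/mol reaction energy in electronic energy between the minima at the two ends of the path at B3LYP-D3(BJ)/def2-SVP in the gas phase.

The same path carries a -35.2 kcal/mol reaction energy in electronic energy between the minima at the two ends of the path at ωB97M-V/def2-TZVP//B3LYP-D3(BJ)/def2-SVP in the gas phase.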